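In `[H]/N=[C:3]1\[C:4](=O)[CH2:1][CH2:9]1>>O=[C:4]=[CH2:1].N=[C:3]=[CH2:9]`, the bonds that have to break are C1-C9 and C3-C4, and the bonds that have to become double are C1-C4 and C3-C9. The steps classed with this one are steps that start from one molecule, taken from two public data sets and computed anew; they share one pattern of bonds with it: two carbon-carbon bonds break and two carbon-carbon single bonds become double bonds. For the class it counts which bonds change and which of them share an atom, nothing else in the molecule; no member has more than 10 non-hydrogen atoms. The reactant is a cyclobutanone with an imine group on the ring carbon next to the carbonyl carbon. Its four-membered ring runs from C3 to C4, on to C1, on to C9 and back to C3. C4 bears the carbonyl oxygen through a double bond, and C3 bears through a double bond the imine nitrogen, which carries one hydrogen. C1 and C9 are methylene groups, each with two hydrogens, and they are the two saturated atoms of the ring. The two bonds that break lie opposite each other in the ring, and the four ring carbons part into two pairs: C1 with C4, and C9 with C3. At the saddle point the reacting atoms form a ring of four atoms. The products are ketene and ketenimine, two open-chain molecules: in ketene C4 carries double bonds to C1 and to oxygen, and in ketenimine C3 carries double bonds to C9 and to nitrogen. Electronic energies in the gas phase, barriers from the minimum at the reactant end of the path; both levels on geometries from B3LYP-D3(BJ)/def2-SVP. The barrier of this step: 63.4 kcal/mol at B3LYP/def2-SVP; 62.7 kcal/mol at B3LYP-D3(BJ)/def2-SVP; the move, -0.7 kcal/mol. Eight of ten of the 67 steps of its class computed alike show a move between -1.0 kcal/mol and -0.1 kcal/mol, with a median of -0.5 kcal/mol: this step lies inside that span. In the median the class hardly moves, by -0.5 kcal/mol: what matters is the allowance; take the barrier at B3LYP/def2-SVP of a next step computed alike and add the median of its class; the barrier at B3LYP-D3(BJ)/def2-SVP should lie within 0.5 kcal/mol of that: eight of ten or more of the counted steps lay inside. This step's own barriers, 63.4 kcal/mol at B3LYP/def2-SVP and 62.7 kcal/mol at B3LYP-D3(BJ)/def2-SVP, differ by 0.7 kcal/mol; with the median added the sum reads 62.9 kcal/mol and misses by 0.2 kcal/mol: within the allowance. The 67 steps counted include this step.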